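I start from the drawing: `COC(=O)c1ccc([C:9]2=[C:5](Cl)[C:1](=[O:8])[C:4](=[O:10])[O:7]2)cc1>>COC(=O)c1ccc([C:9]([C:5](Cl)=[C:1]=[O:8])=[O:7])cc1.[C-:4]#[O+:10]`.

The step drawn here, read from left to right, is a loss of carbon monoxide from a furan-2,3-dione to an alpha-oxoketene.

The forecaster pictured C4 leaving with O10 while the rest of the ring unfolded into an open chain.

I check that against the drawing. The ring has five atoms: C9, C5, C1, C4 and O7. C4 sits between O7 and C1 and carries O10. C1 carries O8. C5 carries the chlorine. C9 carries the aryl ring with its ester group. Two bonds break: O7-C4 and C4-C1. Then O7-C9 rises to a double bond. C5-C9 drops to a single bond. C1-C5 rises to a double bond. C4-O10 rises to a triple bond, and C4 and O10 leave as carbon monoxide. The bookkeeping is settled, and I move on to the cost of the step.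

The forecaster reasoned that three pi systems would have to reorganize at once. It reasoned that a strong carbon-carbon bond would have to be severed as well. The forecaster argued that the aryl group on C9 would stabilize the new ketone through conjugation. It thought the chlorine on C5 should donate a little into the new ketene. Both effects should lower the barrier somewhat. The forecaster concluded that the costs would still outweigh those aids.

Next, the two breaking bonds. The forecaster assumed that they would not stretch evenly. It thought O7-C4 the weaker bond. It reasoned that O7 would leave with its lone pair already engaged in the new carbonyl. So O7-C4 should be stretched further at the top of the barrier. C4-C1 should stay shorter because a sturdier sigma bond would have to break and the ketene would have to be built.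

Last, the place of the transition state on the path. The forecaster pictured the leaving fragment as already partly detached on one side. It reasoned that the ring would have opened considerably while the ketene would only be forming. It concluded that the transition state should be central.

That is the whole forecast. Now I go to the calculation and take one thing at a time.

The carbon-oxygen bond comes up now. The calculation opens with O7-C4 at 1.38 Å at the reactant end of the path. Then I read O7-C4 at 2.17 Å at the transition state. The forecast of 1.98 Å for O7-C4 is 0.19 Å shorter than the calculated value.

Now the carbon-carbon bond. Here I read C4-C1 at 1.55 Å at the reactant end of the path. Then I find C4-C1 at 2.15 Å at the transition state. The forecast of 1.78 Å for C4-C1 is 0.37 Å shorter than the calculated value.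

Now the energy. The level is ωB97M-V/def2-TZVP//B3LYP-D3(BJ)/def2-SVP in the gas phase and the energies are given in free energy (harmonic, 1 atm), unless something else is named; a barrier is counted from the minimum at the reactant end of the path. The calculation gives a barrier of 28.3 kcal/mol in free energy (harmonic, 1 atm) above the minimum at the reactant end of the path at ωB97M-V/def2-TZVP//B3LYP-D3(BJ)/def2-SVP in the gas phase. The blind forecast of 29.0 kcal/mol for the barrier in free energy (harmonic, 1 atm) above the minimum at the reactant end of the path at ωB97M-V/def2-TZVP//B3LYP-D3(BJ)/def2-SVP in the gas phase lies 0.7 kcal/mol over the calculated value and counts as a hit. For the whole step I note a reaction energy of 9.8 kcal/mol in free energy (harmonic, 1 atm) between the minima at the two ends of the path at ωB97M-V/def2-TZVP//B3LYP-D3(BJ)/def2-SVP in the gas phase.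

I turn to the bonding at the top of the barrier. The bond orders are of Wiberg's kind, in the IAO basis and the charges are IAO charges, at B3LYP-D3(BJ)/def2-SVP. The two breaking bonds show an O7-C4 bond order of 0.19 at the transition state and a C4-C1 bond order of 0.30. Around them in the chain I read an O7-C9 bond order of 1.62, a C1-C5 bond order of 1.43 and a C5-C9 bond order of 1.15. The two carbonyl units show a C4-O10 bond order of 2.43 and a C1-O8 bond order of 1.99.

The charges come in pairs, atom by atom. I set a charge of -0.31 e on O7 at the reactant end of the path beside a charge of -0.41 e on O7 at the transition state. Next I set a charge of 0.47 e on C4 at the reactant end of the path beside a charge of 0.26 e on C4 at the transition state. Then comes a charge of 0.29 e on C1 at the reactant end of the path, beside a charge of 0.43 e on C1 at the transition state.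

How far has each breaking bond come? For the carbon-oxygen bond, O7-C4 stands at 82% of its change in bond order. For the carbon-carbon bond, C4-C1 stands at 66% of its change in bond order. Taking the pair, the two breaking bonds have made 74% of their change in bond order on average. I also note a synchronicity of 0.89 at the transition state. The blind forecast that the transition state would be central does not hold: this is a late transition state.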